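A: Begin with the drawn structures: `O(C[C:9]#[CH:6])C(C[C@H]1C(=C(Oc2ccc(cc12)-c1cccc(N(C)C)c1)N)C(=O)OCC#C)=O.[N+:8](=[N-:5])=[N:1]C1CCCCC1>>CN(c1cccc(c1)-c1cc2c(OC(N)=C(C(OCC#C)=O)[C@@H]2CC(=O)OC[c:9]2[cH:6][n:5][n:8][n:1]2C2CCCCC2)cc1)C`.

B: Which of the two alkynes carries the labels?

A: The one on the side-chain ester, with C9 bearing the methylene and C6 bearing only hydrogen. The other alkyne, on the ring ester, stays as drawn. In the azide, N1 bears the cyclohexyl group, N8 is the central nitrogen and N5 is the terminal one.

B: What must form?

A: C6-N5 and C9-N1 form, and a triazole ring closes in the product.

A: In kind, the step is a cycloaddition of an azide to a terminal alkyne that gives the 1,5-triazole.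

B: Suppose only the structures are at hand. What did the forecaster make of the barrier?

A: The forecaster saw the structures, the changing bonds, the method and what was asked, but no number. The forecaster judged the alkyne unactivated. The forecaster reasoned that the oxygen-bearing methylene was only mildly withdrawing. It reasoned that the large fused framework was too remote to act on the alkyne electronically. The barrier should then resemble that of a simple alkyl azide with a propargyl-type alkyne.

B: Where would the cost lie?

A: The forecaster thought that bending azide and alkyne would take much of the activation energy. It also expected a small penalty from the cyclohexyl group close to the substituted alkyne carbon.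

B: And the forming bonds?

A: The forecaster expected C9-N1 to be the shorter of the two forming bonds and C6-N5 the longer. It reasoned that the substituted nitrogen carried the larger orbital coefficient in the relevant interaction. It also expected the cyclohexyl group and the methylene at C9 to hold that bond back somewhat.

B: Now the calculation. What stands behind its energies?

A: Behind the energies and structures stands OrbMol v2, a neural network potential. The potential was trained to match ωB97M-V/def2-TZVPD. Geometries and energies both carry a correction from a small network taught on related steps at the potential's target DFT level. Gas-phase electronic energy is meant, counted from the complex of the two partners.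

B: How do the two sides of the step compare?

A: The drawn step carries an energy of reaction of -72.9 kcal/mol, between the two end minima.

B: And the climb to the saddle point?

A: The calculation arrives at an activation barrier of 21.5 kcal/mol. The blind forecast of 24.0 kcal/mol for the barrier lies 2.5 kcal/mol over the calculated value. The start is one located arrangement of the partners, in one conformer, which need not be the lowest.

B: How far have the bonds changed at the transition state?

A: The charges and the Wiberg bond orders stem from GFN2-xTB. The two new bonds show a C6-N5 bond order of 0.29 in the transition state and a C9-N1 bond order of 0.24.

B: And the bonds of the alkyne and the azide?

A: Those three show a C6-C9 bond order of 2.58, an N1-N8 bond order of 1.49 and an N8-N5 bond order of 2.04.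

B: Now the distances, with the product as reference.

A: The product has C6-N5 of length 1.35 Å at the product end and C9-N1 measuring 1.35 Å at the product end of the path.

B: And at the saddle point?

A: The computed structure shows C6-N5 measuring 2.11 Å at the saddle point. The forecast of 2.20 Å for C6-N5 is 0.09 Å longer than the calculated value. On the nitrogen bearing the cyclohexyl group, the same structure has C9-N1 measuring 2.16 Å in the transition structure. The guess of 2.10 Å for C9-N1 is 0.06 Å shorter than the calculated value.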